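`C1CC([S@:9]([S:7][CH3:1])=[O:6])C1>>[CH2:1]=[S:7].C1CC([S:9][OH:6])C1`

`Brc1ccc([S@:9]([S:7][CH3:1])=[O:6])cc1>>[CH2:1]=[S:7].Brc1ccc([S:9][OH:6])cc1`

The two reactions shown share their class: either one, taken from left to right as drawn, is a syn elimination of a thiosulfinate over five centres, giving a thiocarbonyl compound and a sulfenic acid.

Notes to self: the single change between the two structures is the group on S9, a cyclobutyl ring in the cyclobutyl member and a 4-bromophenyl ring in the 4-bromophenyl member. Left-hand side, each member: one molecule, the thiosulfinate. S9 carries that group, O6 and S7; S7 carries a methyl group through C1, and H1 is one of the three hydrogens on C1. Right-hand side, each member: two molecules. One is the thiocarbonyl compound, made of C1, S7 and the two remaining hydrogens on C1. The other is the sulfenic acid, with the group on S9, and S9, O6 and H1 in a chain. Bond changes, the same in both members: H1-O6 forms, H1-C1 breaks and S7-S9 breaks. C1-S7 rises to a double bond, and S9-O6 drops to a single bond. Where the group sits: on S9 on both sides, directly on an atom whose bonds change, attached through a carbon. In the cyclobutyl member that carbon belongs to a four-membered ring. In the 4-bromophenyl member it belongs to a six-membered benzene ring, and the bromine stands on the ring carbon opposite, away from the atoms whose bonds change.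

Either member's reaction energy is a difference between the separate, relaxed molecules of the two sides: right-hand side less left-hand side; a difference of 1.0 kcal/mol or less is too close to call; above that, the lower reaction energy is the more negative or less positive one; the four numbers rest on the structures optimised in the gas phase; only the medium changes; the reaction energies stay electronic and at B3LYP-D3(BJ)/def2-SVP. The reaction energies in the gas phase are 22.5 kcal/mol (the cyclobutyl member) and 20.7 kcal/mol (the 4-bromophenyl member); the 4-bromophenyl member's reaction energy is the lower of the two, by 1.8 kcal/mol. In a conductor-like polarizable continuum model of acetonitrile the cyclobutyl member shows a reaction energy of 20.6 kcal/mol, the 4-bromophenyl member one of 18.4 kcal/mol: the 4-bromophenyl member is lower in reaction energy by 2.2 kcal/mol. Subtracting the cyclobutyl member's reaction energy from the 4-bromophenyl member's gives the energy of a formal exchange: the 4-bromophenyl member's reaction forwards, the cyclobutyl member's backwards. The step from the gas phase to the conductor-like model of acetonitrile changes the reaction energy of the cyclobutyl member by -1.9 kcal/mol and that of the 4-bromophenyl member by -2.3 kcal/mol; the difference was -1.8 kcal/mol and becomes -2.2 kcal/mol: a change of 0.4 kcal/mol. Within the class (64 counted pairs from 51 reactions), one reaction energy shifts by 2.3 kcal/mol and a pair's difference by 0.5 kcal/mol (median sizes); in eight pairs out of ten the difference changes by 1.2 kcal/mol at most; a lower member is named in the gas phase in 52 pairs; in the conductor-like model of acetonitrile that member stays lower in 47, gives way in none, and the call is too close in 5; this pair is part of that count. For a pair of the class that was not counted, take the difference in the conductor-like model of acetonitrile to be its value in the gas phase: within 1.2 kcal/mol of that value eight times out of ten; in 47 of the 52 ranked pairs the lower member stays the same; single reaction energies are shifted at least twice as much, 2.3 kcal/mol against 0.5 kcal/mol in the median; agreement between the two settings is counted; the accuracy of the continuum model is a separate matter. For this pair the rule is off by 0.4 kcal/mol, a miss within the 1.2 kcal/mol that covers eight pairs in ten; in the gas phase as in the conductor-like model of acetonitrile, the lower reaction energy belongs to the 4-bromophenyl member.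

How often such an estimate holds was counted on some computed cases of the class; for further cases it may hold less often.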